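I start from the drawing: `F[C:8]([CH:4]=[CH2:6])=[CH2:7].CN(C)C(=O)C[CH:9]=[O:2]>>CN(C)C(=O)C[C@H:9]1[CH2:7][C:8](F)=[CH:4][CH2:6][O:2]1`. Fluorine sits on C8, right next to the methylene end C7. The other methylene end, C6, hangs on C4. In the second molecule, the aldehyde carbon C9 carries O2 and a methylene link to the dimethylamide group.

The step drawn here, read from left to right, is a hetero-Diels-Alder reaction of a diene with a heterodienophile.

Now the bonds. C7-C9 forms. C6-O2 forms. I count the new ring in the product: C9, C7, C8, C4, C6 and O2, six atoms. C8-C4 rises to a double bond. C7-C8 drops to a single bond, C4-C6 drops to a single bond, and C9-O2 drops to a single bond. Fluorine stays on C8, and the dimethylamide group stays tied to C9 through its methylene link. In the transition state the reacting atoms form a ring of six atoms, and its shape is exo.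

That settles the structures. Now I ask about the climb. How high is the saddle point? Which energy, which zero, which level and which medium stand behind that number? Does it move if I keep the geometries and change the level? Does it move in a continuum solvent?

I fix the convention now. Energies are given in electronic energy at ωB97M-V/def2-TZVP//B3LYP-D3(BJ)/def2-SVP in the gas phase and a barrier is counted from the separated molecules, unless something else is named. The saddle point comes out at a barrier of 25.4 kcal/mol in electronic energy above the separated molecules at ωB97M-V/def2-TZVP//B3LYP-D3(BJ)/def2-SVP in the gas phase.

Next I keep the geometries and change the level. The barrier in electronic energy above the separated molecules in the gas phase, always with the saddle point and the minima on both sides as optimised at B3LYP-D3(BJ)/def2-SVP, comes to 20.1 kcal/mol at B3LYP-D3(BJ)/def2-SVP, 25.0 kcal/mol at M06-2X/6-311+G(d,p), 25.9 kcal/mol at M06-2X/def2-TZVP, 26.1 kcal/mol at ωB97X-D/def2-TZVP and 25.4 kcal/mol at ωB97M-V/def2-TZVP.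

I take the shifts one at a time. Set against B3LYP-D3(BJ)/def2-SVP, M06-2X/6-311+G(d,p)//B3LYP-D3(BJ)/def2-SVP raises the barrier, counted from the separated molecules, by 4.9 kcal/mol; both barriers are in electronic energy in the gas phase. I stay with that functional and change the basis set. Set against B3LYP-D3(BJ)/def2-SVP, M06-2X/def2-TZVP//B3LYP-D3(BJ)/def2-SVP raises the barrier, counted from the separated molecules, by 5.8 kcal/mol; both barriers are in electronic energy in the gas phase. One more shift remains. Set against B3LYP-D3(BJ)/def2-SVP, ωB97X-D/def2-TZVP//B3LYP-D3(BJ)/def2-SVP raises the barrier, counted from the separated molecules, by 6.0 kcal/mol; both barriers are in electronic energy in the gas phase.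

Last comes the medium. I begin with the first solvent. The barrier, counted from the separated molecules, moves by 0.1 kcal/mol on the way from the gas phase into a conductor-like polarizable continuum model of acetonitrile, at B3LYP-D3(BJ)/def2-SVP, in electronic energy: the two values count as about the same. I take the next shift. The barrier, counted from the separated molecules, moves by 0.2 kcal/mol on the way from the gas phase into the SMD (solvation model based on density) continuum model of acetonitrile, at B3LYP-D3(BJ)/def2-SVP, in electronic energy: the two values count as about the same. I move to the second solvent. The barrier, counted from the separated molecules, moves by 0.1 kcal/mol on the way from the gas phase into a conductor-like polarizable continuum model of toluene, at B3LYP-D3(BJ)/def2-SVP, in electronic energy: the two values count as about the same. I take the last shift. The barrier, counted from the separated molecules, moves by 0.1 kcal/mol on the way from the gas phase into the SMD (solvation model based on density) continuum model of toluene, at B3LYP-D3(BJ)/def2-SVP, in electronic energy: the two values count as about the same.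

Where does the step lead? The step has a -27.5 kcal/mol reaction energy in electronic energy between the minima at the two ends of the path at ωB97M-V/def2-TZVP//B3LYP-D3(BJ)/def2-SVP in the gas phase. It also has a -25.7 kcal/mol reaction energy in electronic energy between the minima at the two ends of the path at B3LYP-D3(BJ)/def2-SVP in the gas phase.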